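What bonds change in the step `CCC(=O)[C@H:2]1[C:5](=O)[O:6][C:7]1=C(C)C>>CCC(=O)[CH:2]=[C:7]=C(C)C.O=[C:5]=[O:6]`, and what does each molecule on its two sides hold? On C2 of the reactant sit one hydrogen and a propanoyl group, and C7 bears a double bond to a carbon with two methyl groups. As drawn, from left to right, this step is a loss of carbon dioxide from a 4-alkylidene beta-lactone to an allene. The reactant `CCC(=O)[C@H:2]1[C:5](=O)[O:6][C:7]1=C(C)C` is a single molecule with a four-membered ring of three carbons and one oxygen. In that ring, C5 is the lactone carbonyl carbon, and O6 bridges C5 and C7. The product side holds two molecules: the allene `CCC(=O)[CH:2]=[C:7]=C(C)C` and carbon dioxide `O=[C:5]=[O:6]`. The bonds C2-C5 and O6-C7 break. No bond on the product side joins two atoms that were unbonded in the reactant. C2-C7, a single bond in the ring, rises to a double bond. In the allene, C7 therefore carries two double bonds, one to C2 and one to the carbon with the two methyl groups. C5-O6 also rises to a double bond, and C5 then stands between two doubly bonded oxygens, O6 and the former carbonyl oxygen. C2 is a stereocentre as drawn in the reactant and is none in the allene. The geometries come from B3LYP-D3(BJ)/def2-SVP and stay the same at both levels; the comparison is of electronic energies in the gas phase; each reaction energy is taken between the separate, relaxed molecules of the two sides. For this step the calculation gives a reaction energy of -4.3 kcal/mol at M06-2X/def2-TZVP and of -2.4 kcal/mol at ωB97M-V/def2-TZVP: the reaction energy shifts by +1.9 kcal/mol. Among the 60 steps counted for this class, the same change of level shifts the reaction energy by +1.5 kcal/mol in the median, by +1.3 kcal/mol to +2.1 kcal/mol in eight of ten; this step is among those counted and lies inside that span. For a further step of this class, the class's rule gives that step's reaction energy at ωB97M-V/def2-TZVP as the one at M06-2X/def2-TZVP plus 1.5 kcal/mol, give or take 0.6 kcal/mol (how far that span reaches from its median); it is the shift's spread that the margin measures: how near either level comes to the true value is another matter. On this step: -4.3 kcal/mol plus 1.5 kcal/mol gives -2.8 kcal/mol; at ωB97M-V/def2-TZVP the calculation gives -2.4 kcal/mol, 0.4 kcal/mol away, inside the margin.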